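`CO[c:9]1o[cH:3][cH:1][cH:6]1.c1ccc([N:8]=[O:2])cc1`

Which of the numbers for this saddle point is the barrier of the reaction?

Start with the ring of six reacting atoms in which the bonds change: C9, C6, C1 and C3 from one molecule, N8 and O2 from the other. The step as drawn is `CO[c:9]1o[cH:3][cH:1][cH:6]1.c1ccc([N:8]=[O:2])cc1>>CO[C@@:9]12O[C@@H:3]([CH:1]=[CH:6]1)[O:2][N:8]2c1ccccc1`. C9 carries the methoxy group, and N8 carries the phenyl group. Two bonds form, C9-N8 and C3-O2, and the ring oxygen between C9 and C3 stays in place as a bridge. C9-C6 drops to a single bond, C1-C3 drops to a single bond, C6-C1 rises to a double bond, and N8-O2 drops to a single bond. The step drawn here, read from left to right, is a hetero-Diels-Alder reaction of a diene with a heterodienophile. The transition state is exo, with phenyl as the reference group.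

So there is one saddle point to describe. How high does it stand, and how far does that figure move with the kind of energy?

The setting, unless another is named: electronic energy, ωB97M-V/def2-TZVP//B3LYP-D3(BJ)/def2-SVP, the gas phase, with a barrier measured from the separated molecules. The step faces a barrier of 17.4 kcal/mol above the separated molecules, in electronic energy at ωB97M-V/def2-TZVP//B3LYP-D3(BJ)/def2-SVP in the gas phase. Next in line comes a barrier of 18.4 kcal/mol above the separated molecules, in electronic energy with zero-point energy at ωB97M-V/def2-TZVP//B3LYP-D3(BJ)/def2-SVP in the gas phase. The calculation then places a barrier of 17.8 kcal/mol above the separated molecules, in enthalpy at ωB97M-V/def2-TZVP//B3LYP-D3(BJ)/def2-SVP in the gas phase. Going from electronic energy to enthalpy at B3LYP-D3(BJ)/def2-SVP in the gas phase moves the barrier, counted from the separated molecules, by 0.4 kcal/mol: the two values count as about the same.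

The next kind of energy brings a barrier of 32.1 kcal/mol above the separated molecules, in free energy (harmonic, 1 atm) at ωB97M-V/def2-TZVP//B3LYP-D3(BJ)/def2-SVP in the gas phase. Going from electronic energy to free energy (harmonic, 1 atm) at B3LYP-D3(BJ)/def2-SVP in the gas phase raises the barrier, counted from the separated molecules, by 14.7 kcal/mol.

The treatment of low modes after Grimme gives each vibration an entropy between that of a harmonic oscillator and that of a free rotor, closer to the rotor the softer the vibration, and it leaves zero-point energy and enthalpy harmonic. With that treatment the step has a barrier of 32.6 kcal/mol above the separated molecules, in free energy (low modes after Grimme, 1 atm) at ωB97M-V/def2-TZVP//B3LYP-D3(BJ)/def2-SVP in the gas phase. Going from electronic energy to free energy (low modes after Grimme, 1 atm) at B3LYP-D3(BJ)/def2-SVP in the gas phase raises the barrier, counted from the separated molecules, by 15.2 kcal/mol.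

The remaining choice is the standard state. Switching it brings a barrier of 30.2 kcal/mol above the separated molecules, in free energy (harmonic, 1 M) at ωB97M-V/def2-TZVP//B3LYP-D3(BJ)/def2-SVP in the gas phase. With the low modes treated as just described, the same switch brings a barrier of 30.7 kcal/mol above the separated molecules, in free energy (low modes after Grimme, 1 M) at ωB97M-V/def2-TZVP//B3LYP-D3(BJ)/def2-SVP in the gas phase.

Where does the step lead? The path has a reaction energy that comes to 4.1 kcal/mol between the minima at the two ends of the path, in electronic energy at B3LYP-D3(BJ)/def2-SVP in the gas phase. The step shows a reaction energy that comes to -3.7 kcal/mol between the minima at the two ends of the path, in electronic energy at ωB97M-V/def2-TZVP//B3LYP-D3(BJ)/def2-SVP in the gas phase.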